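`CO[C:2](=[CH2:9])/[C:6]([Si](C)(C)C)=[CH:7]\[CH3:4]`

On the board we have a methoxy group on C2 and a trimethylsilyl group on C6, in this step: `CO[C:2](=[CH2:9])/[C:6]([Si](C)(C)C)=[CH:7]\[CH3:4]>>CO/[C:2]([CH3:9])=[C:6](\[Si](C)(C)C)[CH:7]=[CH2:4]`. Let us read along the chain of carbons, slowly. It runs C4, C7, C6, C2, C9, five carbons in all, with the two substituted carbons side by side in the middle. On the left of the arrow, C4 is a methyl carbon bearing H4 and sits on C7, and C9 is a methylene end on C2. So the trimethylsilyl group stands one carbon away from the C7 end, and the methoxy group stands next to C9. On the right of the arrow, C9 is the methyl carbon and C4 is the methylene end. H4-C4 breaks and H4-C9 forms. C4-C7 rises to a double bond. C6-C2 rises to a double bond as well. C7-C6 drops to a single bond, and C2-C9 drops to a single bond.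

As drawn, from left to right, this step is a [1,5]-sigmatropic hydrogen shift.

What would we say from these structures alone? The forecaster reasoned that H4 would be partly bound to both C4 and C9 at the transition state, so neither bond change should run ahead of the other. It reasoned that a single transition state would carry the whole change, with no intermediate or shoulder on the way. The forecaster expected a step close to thermoneutral, and it reasoned that H4 should then stand about midway between C4 and C9 at a central transition state. The forecaster argued that donors on the inner carbons should lower the barrier somewhat from that of the unsubstituted shift.

Now we walk the path from the reactant end, and we need two conventions for that. Unless something else is named, barriers are counted from the minimum at the reactant end of the path and given in electronic energy, in the gas phase, at B3LYP-D3(BJ)/def2-SVP. By bond order is meant the Wiberg bond order in the IAO basis.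

On the climb we keep our eyes on H4-C9 and H4-C4: 25% of the way along the stretch of the path in which the bonds change, the electronic energy at B3LYP-D3(BJ)/def2-SVP in the gas phase lies 23.9 kcal/mol above the minimum at the reactant end of the path; H4-C9 measures 1.78 Å (bond order 0.13), H4-C4 measures 1.15 Å (0.80).

Where does the transition state lie? The transition state comes at 48% of the stretch of the path in which the bonds change. The blind forecast that the transition state would be central holds: early or late is judged here by the bond orders: on average the two forming and breaking bonds have come 51% of their way at the transition state (early under 40%, late over 60%), which makes it central; the place on the way, in per cent of the stretch, is a second measure.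

How high is that saddle point? The calculation gives a 39.6 kcal/mol barrier in electronic energy above the minimum at the reactant end of the path at ωB97M-V/def2-TZVP//B3LYP-D3(BJ)/def2-SVP in the gas phase. Beside it stands a 34.7 kcal/mol barrier in electronic energy above the minimum at the reactant end of the path at B3LYP-D3(BJ)/def2-SVP in the gas phase. The blind forecast of 35.0 kcal/mol for the barrier in electronic energy above the minimum at the reactant end of the path at B3LYP-D3(BJ)/def2-SVP in the gas phase was 0.3 kcal/mol too high, which counts as a hit.

Do H4-C4 and H4-C9 change one after the other, or side by side? The blind forecast that the two bonds would change together along the path holds: along the path H4-C4 and H4-C9 change together. H4-C4 is half changed at 47% of the stretch of the path in which the bonds change, and H4-C9 is half changed at 49% of that stretch. As for the shape of the path, the blind forecast that the path would run in one stage holds: along the path the bonds change in one stage.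

On the far side of the saddle point we return to H4-C9 and H4-C4: 75% of the way along the stretch of the path in which the bonds change, the electronic energy at B3LYP-D3(BJ)/def2-SVP in the gas phase lies 22.8 kcal/mol above the minimum at the reactant end of the path; H4-C9 measures 1.13 Å (bond order 0.82), H4-C4 measures 1.83 Å (0.10).

The point at 75% of that stretch is not the path's end: its energy stands 19.7 kcal/mol above the minimum at the product end of the path. The calculation finds a reaction energy that comes to 3.1 kcal/mol in electronic energy between the minima at the two ends of the path at B3LYP-D3(BJ)/def2-SVP in the gas phase.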